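`COC(OC)[C@H](C)[c:5]1[n:4][s:3][c:8](=O)[o:9]1>>COC(OC)[C@H](C)[C:5]#[N+:4][S-:3].O=[C:8]=[O:9]`

`C[C@H](C[Si](C)(C)C)[c:5]1[n:4][s:3][c:8](=O)[o:9]1>>C[C@H](C[Si](C)(C)C)[C:5]#[N+:4][S-:3].O=[C:8]=[O:9]`

Each of the two reactions drawn here, read from left to right, is a loss of carbon dioxide from a 1,3,4-oxathiazol-2-one to a nitrile sulfide.

The dimethoxymethyl member and the (trimethylsilyl)methyl member share one five-membered ring, built from one sulfur, one nitrogen, one oxygen and two carbons. The ring runs S3, C8, O9, C5, N4 and back to S3. C8 also carries a carbonyl oxygen outside the ring, and C5 carries the side chain. In both reactions C5-O9 and S3-C8 break, and no new bond forms between atoms that were apart. C5-N4 is drawn as a triple bond on the product side, and C8-O9 rises to a double bond. The side chain starts at a stereogenic carbon attached to C5, and this carbon bears a hydrogen and a methyl group in both. The one change lies at its remaining position: the dimethoxymethyl member has a carbon with two methoxy groups there, and the (trimethylsilyl)methyl member has a methylene joined to a trimethylsilyl group. The changed group stands one atom away from C5, on no atom that gains or loses a bond and next to none. Each reaction gives carbon dioxide and a nitrile sulfide, with the side chain still on C5, a positive charge drawn on N4 and a negative charge on S3.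

The level and the medium stay the same throughout: B3LYP-D3(BJ)/def2-SVP, in the gas phase; each structure is optimised at B3LYP-D3(BJ)/def2-SVP, and the harmonic frequencies are computed on it at the same level; two barriers that lie 1.0 kcal/mol or less apart count as too close to call; the zero of both barriers is the reactant at its lowest located minimum; the free energies are for 298.15 K, each molecule taken as an ideal gas at 1 atm. In electronic energy, the dimethoxymethyl member has a barrier of 31.0 kcal/mol and the (trimethylsilyl)methyl member one of 32.2 kcal/mol: the dimethoxymethyl member has the lower one, by 1.2 kcal/mol. In free energy the calculation gives 28.4 kcal/mol for the dimethoxymethyl member and 29.4 kcal/mol for the (trimethylsilyl)methyl member; the gap, 1.0 kcal/mol, is too close to call. The barriers move by -2.6 kcal/mol for the dimethoxymethyl member and by -2.8 kcal/mol for the (trimethylsilyl)methyl member between electronic energy and free energy: the gap (the (trimethylsilyl)methyl member's barrier less the dimethoxymethyl member's) goes from +1.2 kcal/mol to +1.0 kcal/mol and so moves by 0.2 kcal/mol. Among 189 counted pairs that 157 reactions of the class form, a single barrier moves by a median of 3.3 kcal/mol, the gap of a pair by a median of 0.2 kcal/mol, signs left aside; eight of ten gaps keep within 0.5 kcal/mol; 73 of the pairs have a gap that is called in electronic energy: in free energy the order is kept in 64 of these, turned round in none and too close to call in 9; this pair is among those counted. If a further pair of this class is in question, take the gap in electronic energy as the estimate of the gap in free energy, usually to within 0.5 kcal/mol; against a gap's 0.2 kcal/mol, a barrier's own median move is 3.3 kcal/mol: twice as much or more; what is counted is how the change of the kind of energy carries through a pair, not the error of the harmonic treatment. This pair's gap moves by 0.2 kcal/mol, within the 0.5 kcal/mol that eight of ten keep; and the order that is called in electronic energy cannot be called in free energy.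

How often such an estimate holds was counted on some computed cases of the class; for further cases it may hold less often.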